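In `Brc1ccc([C:9]([CH:10]=[C:2]=[O:5])=[O:3])cc1.CO[C:7]#[CH:6]>>CO[c:7]1[o:3][c:9](-c2ccc(Br)cc2)[cH:10][c:2](=[O:5])[cH:6]1` the bonds to be made are O3-C7 and C2-C6. No bond is marked as breaking. O3 is the oxygen of the ketone carbonyl and C2 is the ketene carbon that bears O5. C7 is the alkyne carbon with the methoxy group and C6 is the alkyne carbon with the hydrogen. Around the new connections the drawing shifts its other bonds: O3-C9 drops to a single bond, C9-C10 gains double-bond character, C10-C2 drops to a single bond and C6-C7 drops from a triple to a double bond. The product carries a six-membered ring with one oxygen in it.

As drawn, from left to right, this step is a [4+2] cycloaddition of an alpha-oxoketene with an alkyne to a 4H-pyran-4-one.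

How high is the saddle point on the way to that ring? The level is ωB97M-V/def2-TZVP//B3LYP-D3(BJ)/def2-SVP in the gas phase and the energies are given in electronic energy, unless something else is named; a barrier is counted from the separated molecules. For this saddle point the calculation finds a barrier of 9.4 kcal/mol in electronic energy above the separated molecules at ωB97M-V/def2-TZVP//B3LYP-D3(BJ)/def2-SVP in the gas phase.

Does that number stay put when the kind of energy changes? Zero-point energy is the first term to bring in, and it gives a barrier of 10.3 kcal/mol in electronic energy with zero-point energy above the separated molecules at ωB97M-V/def2-TZVP//B3LYP-D3(BJ)/def2-SVP in the gas phase. Going from electronic energy to electronic energy with zero-point energy at B3LYP-D3(BJ)/def2-SVP in the gas phase moves the barrier, counted from the separated molecules, by 0.9 kcal/mol, which counts as about the same.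

The enthalpy of activation is the difference in enthalpy between the saddle point and the separated molecules, the heat needed at constant pressure to reach that point. Here the step has a barrier of 9.9 kcal/mol in enthalpy above the separated molecules at ωB97M-V/def2-TZVP//B3LYP-D3(BJ)/def2-SVP in the gas phase. Going from electronic energy to enthalpy at B3LYP-D3(BJ)/def2-SVP in the gas phase moves the barrier, counted from the separated molecules, by 0.5 kcal/mol, which counts as about the same.

What does free energy make of the same saddle point? The harmonic treatment gives a barrier of 22.6 kcal/mol in free energy (harmonic, 1 atm) above the separated molecules at ωB97M-V/def2-TZVP//B3LYP-D3(BJ)/def2-SVP in the gas phase. Going from electronic energy to free energy (harmonic, 1 atm) at B3LYP-D3(BJ)/def2-SVP in the gas phase raises the barrier, counted from the separated molecules, by 13.2 kcal/mol.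

How much hangs on the low modes? Treating them differently gives a barrier of 23.3 kcal/mol in free energy (low modes after Grimme, 1 atm) above the separated molecules at ωB97M-V/def2-TZVP//B3LYP-D3(BJ)/def2-SVP in the gas phase. Going from electronic energy to free energy (low modes after Grimme, 1 atm) at B3LYP-D3(BJ)/def2-SVP in the gas phase raises the barrier, counted from the separated molecules, by 13.9 kcal/mol.

And the standard state? With the harmonic treatment, the change of state gives a barrier of 20.7 kcal/mol in free energy (harmonic, 1 M) above the separated molecules at ωB97M-V/def2-TZVP//B3LYP-D3(BJ)/def2-SVP in the gas phase. With the low modes treated as well, the step comes out at a barrier of 21.4 kcal/mol in free energy (low modes after Grimme, 1 M) above the separated molecules at ωB97M-V/def2-TZVP//B3LYP-D3(BJ)/def2-SVP in the gas phase.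

One question remains open for the barrier: what happens when the structures stay and the method of the energy changes? Here the answer runs across five levels: keeping the structures of the saddle point and of the minima on both sides as B3LYP-D3(BJ)/def2-SVP gave them, the barrier in electronic energy above the separated molecules in the gas phase is 2.6 kcal/mol at B3LYP-D3(BJ)/def2-SVP, 9.7 kcal/mol at M06-2X/def2-TZVP, 4.9 kcal/mol at PBE0-D3(BJ)/def2-TZVP, 7.1 kcal/mol at ωB97X-D/def2-SVP and 9.4 kcal/mol at ωB97M-V/def2-TZVP. Measured against the level that made the geometries, going from B3LYP-D3(BJ)/def2-SVP to M06-2X/def2-TZVP//B3LYP-D3(BJ)/def2-SVP, in electronic energy in the gas phase, raises the barrier, counted from the separated molecules, by 7.1 kcal/mol. For the second hybrid on the list, going from B3LYP-D3(BJ)/def2-SVP to PBE0-D3(BJ)/def2-TZVP//B3LYP-D3(BJ)/def2-SVP, in electronic energy in the gas phase, raises the barrier, counted from the separated molecules, by 2.3 kcal/mol. The remaining comparison is this one: going from B3LYP-D3(BJ)/def2-SVP to ωB97X-D/def2-SVP//B3LYP-D3(BJ)/def2-SVP, in electronic energy in the gas phase, raises the barrier, counted from the separated molecules, by 4.5 kcal/mol.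

Past the saddle point stands the ring itself. The step has a -67.6 kcal/mol reaction energy in electronic energy between the minima at the two ends of the path at B3LYP-D3(BJ)/def2-SVP in the gas phase. It also has a -64.0 kcal/mol reaction energy in electronic energy between the minima at the two ends of the path at ωB97M-V/def2-TZVP//B3LYP-D3(BJ)/def2-SVP in the gas phase.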